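I start with what is drawn. The reactant is `N[c:7]1o[cH:8][c:4](O)[c:5]1N`, a five-membered ring with one oxygen in it. C7 and C8 are the two carbons joined to that ring oxygen. C7 bears an amino group. C8 bears only a hydrogen. C5 sits next to C7 and bears the second amino group. C4 sits next to C8 and bears the hydroxy group.

Now the product, `N[C@:7]12O[C@H:8]1[C:4](O)=[C:5]2N`. C7-C8 forms. That new bond and the ring oxygen make a ring of three atoms. C7, C8, C4 and C5 make a ring of four atoms joined to it along the new bond. C7-C5 drops to a single bond. C4-C8 drops to a single bond. C4-C5 rises to a double bond. So I have one new bond and three shifted ones.

What would one expect from the drawings alone? The forecaster reasoned that the flat reactant gives up its cyclic delocalisation on the way. It reasoned that the amino and hydroxy groups feed that delocalised system, and that they should stabilise the reactant further. The forecaster pictured a product of two small fused rings and expected the step to cost a great deal of energy. The forecaster inferred that such a costly step should have a saddle point like the product. The forecaster pictured a four-electron ring closure and expected it to pass a single transition state with no intermediate.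

I need my conventions before I walk the path. On energies: unless something else is named, an energy here is an electronic energy at B3LYP-D3(BJ)/def2-SVP in the gas phase, and a barrier is counted from the minimum at the reactant end of the path. On bonds: bond orders are Wiberg bond orders in the IAO basis.

I follow the new bond, the only one that must be made from nothing. Where is the top? The calculation gives this answer: the transition state lies at 45% of the stretch of the path in which the bonds change. I look at the gap between the two carbons beside the oxygen there: 45% into the stretch of the path in which the bonds change, the electronic energy at B3LYP-D3(BJ)/def2-SVP in the gas phase stands at 78.4 kcal/mol above the minimum at the reactant end of the path; C7-C8 is 1.82 Å long (bond order 0.50). On the position of the saddle point: the blind forecast that the transition state would be late does not hold: judged by how far the bond changes have come, the transition state is central.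

How high is the climb? The calculation gives a barrier of 78.4 kcal/mol in electronic energy above the minimum at the reactant end of the path at B3LYP-D3(BJ)/def2-SVP in the gas phase. On the same geometries the calculation gives a barrier of 76.1 kcal/mol in electronic energy above the minimum at the reactant end of the path at ωB97M-V/def2-TZVP//B3LYP-D3(BJ)/def2-SVP in the gas phase. On the height: the blind forecast of 75.0 kcal/mol for the barrier in electronic energy above the minimum at the reactant end of the path at B3LYP-D3(BJ)/def2-SVP in the gas phase came out 3.4 kcal/mol too low.

I go on past the top toward the product end. What to watch is again the new bond and the energy that goes with it. The calculation places a point close to the end of the stretch: 95% into the stretch of the path in which the bonds change, the electronic energy at B3LYP-D3(BJ)/def2-SVP in the gas phase stands at 67.2 kcal/mol above the minimum at the reactant end of the path; C7-C8 is 1.52 Å long (bond order 0.85).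

One question is left, the number of stages. On the shape of the path: the blind forecast that the path would run in one stage holds: the path runs in one stage.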